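Notes to self on this one. Start at the reactant end of the path, where no bond has started to change and both molecules are still exactly as drawn: `COC(=O)[C:8]#[N+:4][N-:1]C.Cl[C:3]#[CH:5]>>COC(=O)[c:8]1[n:4][n:1](C)[c:3](Cl)[cH:5]1`.

The step drawn here, read from left to right, is a 1,3-dipolar cycloaddition of a nitrile imine to an alkyne.

One molecule is `COC(=O)[C:8]#[N+:4][N-:1]C`, and its reacting part is a chain of three atoms: C8, N4 and N1. C8 carries the methyl ester group, attached through the carbonyl carbon, and has a triple bond to N4. N4 bears the formal plus charge and has no substituent of its own. It is singly bonded to N1, which bears the formal minus charge and a methyl group. The other molecule is `Cl[C:3]#[CH:5]`, just two carbons joined by a triple bond. C3 carries the chlorine and C5 carries the hydrogen.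

Now the other end of the path, `COC(=O)[c:8]1[n:4][n:1](C)[c:3](Cl)[cH:5]1`. Reading its connections, C8 is bonded to C5 and N1 is bonded to C3. So two bonds form, C8-C5 and N1-C3, and nothing breaks. The ring of the product is five-membered and runs C8, N4, N1, C3, C5 and back to C8. The drawn product has no formal charges left.

Every group stays on its own atom. The ester group remains on C8, which now has N4 and C5 as ring neighbours. The methyl group remains on N1, between N4 and C3 in the ring. The chlorine remains on C3, between N1 and C5, which puts it on the atom next to the methyl-bearing nitrogen. The hydrogen remains on C5, between the chlorine-bearing C3 and the ester-bearing C8.

Three more bonds are on the list of changes: N4-N1, C8-N4 and C5-C3. The last two are triple as drawn in the reactants and are ring bonds in the product. All three stay in place as connections through the step, and their computed bond orders go down. At the saddle point the reacting atoms form a ring of five atoms.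

How far a bond has come means the share that it has made of its change in Wiberg bond order between the path's two ends; energies are electronic, at B3LYP-D3(BJ)/def2-SVP, in the gas phase, counted from the complex of the two partners. The barrier comes to 10.1 kcal/mol, the reaction energy to -112.2 kcal/mol. At the saddle point C8-C5 measures 2.34 Å (bond order 0.20) and N1-C3 measures 2.49 Å (bond order 0.14).

14%: so far, on the mean, the two forming bonds have come at the saddle point; over 149 steps of the class, computed alike, the median is 15%, and the middle eight tenths run from 13% to 17%: this step lies at the lower edge of that span, within a point of its end. Up to a reaction energy of -107.9 kcal/mol, their median, these steps make up the more downhill half, with saddle points at a median of 14%; the other half at 16%: 2 points apart, the more downhill half the less far along, but step by step the tie is weak (a correlation of +0.44 between reaction energy and progress; under +0.50): in this class the two halves do not part clearly; this step is of the more downhill half. Beside two other classes computed alike, from the most downhill on, each with its median reaction energy and the median of how far the bonds have come at its saddle points: this step's own class, 149 steps: -107.9 kcal/mol, 15%; 162 steps of the kind a [3,3]-sigmatropic rearrangement of an allylic cyanate or thiocyanate to an isocyanate or isothiocyanate: -29.8 kcal/mol, 38%; 210 steps of the kind a Diels-Alder reaction of an azine with an alkene: -7.0 kcal/mol, 42%. In this step's class the bonds have come within 2 points of the class's median in eight of ten or more of the steps: so much to allow for on a next step of the class. At the more reliable ωB97M-V/def2-TZVP the median reaction energy for the Diels-Alder reaction of an azine with an alkene would be about -13 kcal/mol in place of -7.0 kcal/mol.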